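`FC(F)(F)c1ccc([N:3]=[N+:5]=[N-:1])cc1.C[C:8]#[C:6]CO`

The drawing puts an aryl group on N3, the substituted end of the azide chain, a methyl group on C8 and a hydroxymethyl group on C6, the two carbons of the alkyne: `FC(F)(F)c1ccc([N:3]=[N+:5]=[N-:1])cc1.C[C:8]#[C:6]CO>>C[c:8]1[n:3](-c2ccc(C(F)(F)F)cc2)[n:5][n:1][c:6]1CO`. As drawn, from left to right, this step is a 1,3-dipolar cycloaddition of an azide to an alkyne.

On the left stand two molecules. The azide `[N-:1]=[N+:5]=[N:3]c1ccc(C(F)(F)F)cc1` is a benzene ring with two substituents para to one another, the trifluoromethyl group and the chain of N3, N5 and N1. N5 carries a formal positive charge and N1 a formal negative charge, and N1 is bonded to N5 alone. The alkyne `C[C:8]#[C:6]CO` is a chain of four carbons with a hydroxyl group at one end: C8 and C6 are joined by the triple bond, the methyl carbon is bonded to C8, and the methylene carbon that bears the hydroxyl group is bonded to C6.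

On the right stands one molecule, `C[c:8]1[c:6](CO)[n:1][n:5][n:3]1-c1ccc(C(F)(F)F)cc1`, whose ring of five atoms runs from N3 through N5, N1, C6 and C8 and back to N3. Two bonds are new on this side: N3-C8 and N1-C6. The drawing shows no bond that is gone. The product is drawn with no formal charge on any atom. N3 has three neighbours in the product: the aryl carbon, N5 and C8. The methyl group on C8 and the aryl group on N3 stand on neighbouring ring atoms, and the ring neighbour of C6, with its hydroxymethyl group, is N1, which bears no substituent.

All energies are electronic energies in the gas phase; a reaction energy is the difference between the separate, relaxed molecules of the two sides; the two levels differ in how the energy is computed, not in the structures: the geometries are those of B3LYP-D3(BJ)/def2-SVP. The reaction energy of this step is -63.0 kcal/mol at B3LYP/def2-SVP, -70.9 kcal/mol at B3LYP-D3(BJ)/def2-SVP; the shift is -7.9 kcal/mol. For this class (427 counted steps), the same change of level shifts the reaction energy by -6.7 kcal/mol in the median, by -8.2 kcal/mol to -5.3 kcal/mol in eight of ten; this step is among those counted and lies inside that span. With a further step of this class in hand, the estimate of the reaction energy at B3LYP-D3(BJ)/def2-SVP is the value at B3LYP/def2-SVP less 6.7 kcal/mol; 1.5 kcal/mol is the margin, as far as that span reaches from the median; such a margin covers the move from one level to the other and says nothing of the error left at the second. For this step the rule yields -63.0 kcal/mol less 6.7 kcal/mol, that is -69.7 kcal/mol, against -70.9 kcal/mol at B3LYP-D3(BJ)/def2-SVP, a gap of 1.2 kcal/mol, inside the margin.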